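Student: How far have the new bonds come when this pair reaches its transition state, and how high is the climb?

Tutor: Let us start from the drawing, with one question in view: how much of the ring exists at the top of the path? The reaction is `COC(=O)[C:2]#[N+:6][N-:9]C.C/[CH:1]=[CH:8]\CC#N>>COC(=O)[C:2]1=[N:6][N:9](C)[C@H:8](CC#N)[C@@H:1]1C`. As drawn, from left to right, this step is a 1,3-dipolar cycloaddition of a nitrile imine to an alkene. Partner A is `C[N-:9][N+:6]#[C:2]C(=O)OC`, which bears C2, N6 and N9, and partner B is `C/[CH:1]=[CH:8]\CC#N`, which bears C1 and C8.

Now read the labels. C2 carries the ester group, N9 a methyl group, C1 a methyl group, and C8 a methylene that bears the cyano group. N6 stands between C2 and N9. Two bonds form, C2-C1 and N9-C8, and the product is a ring of five atoms. C1-C8 drops to a single bond, and C2-N6, drawn triple on the left, is drawn double on the right.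

How long are the new contacts at the transition state? The optimised structure has C2-C1 at 2.23 Å and N9-C8 at 2.54 Å at the transition state. For comparison, the product has a C2-C1 distance of 1.52 Å at the product end of the path and an N9-C8 distance of 1.47 Å.

How far has each bond come? In what follows, by bond order is meant the Wiberg bond order in the IAO basis, by charge the IAO charge, at B3LYP-D3(BJ)/def2-SVP. The new contacts carry a bond order of 0.27 for C2-C1 at the transition state and a bond order of 0.18 for N9-C8. Among the bonds already present, the calculation has a bond order of 1.95 for C2-N6, a bond order of 1.65 for C1-C8 and a bond order of 1.54 for N9-N6. The two forming bonds have made 23% of their change in bond order on average; this is an early transition state. Does an intermediate interrupt the path? The path runs in one stage.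

Which partner gives electrons to the other? The calculation puts a net charge of 0.00 e on partner A at the transition state and a net charge of 0.00 e on partner B at the transition state. In the frontier orbitals, the gap from the HOMO of partner A to the LUMO of partner B at B3LYP-D3(BJ)/def2-SVP, 6.3 eV, and the gap from the HOMO of partner B to the LUMO of partner A at B3LYP-D3(BJ)/def2-SVP, 6.1 eV, are about the same.

What does it cost to bend each partner into shape, and what comes back? For the energies ahead, unless something else is named, barriers are counted from the separated molecules and given in enthalpy, in the gas phase, at ωB97M-V/def2-TZVP//B3LYP-D3(BJ)/def2-SVP. The electronic distortion energy of partner A at B3LYP-D3(BJ)/def2-SVP in the gas phase, 11.6 kcal/mol, is larger than that of partner B, 4.8 kcal/mol. Against that stands an electronic interaction energy of -16.5 kcal/mol between the two distorted partners at the transition state at B3LYP-D3(BJ)/def2-SVP in the gas phase.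

So how high is the climb? The path has a barrier of 6.6 kcal/mol at ωB97M-V/def2-TZVP//B3LYP-D3(BJ)/def2-SVP in the gas phase, in enthalpy, above the separated molecules. Where does the step end? It ends at the ring, with a -70.0 kcal/mol reaction energy at ωB97M-V/def2-TZVP//B3LYP-D3(BJ)/def2-SVP in the gas phase, in enthalpy, between the separate, relaxed molecules of the two sides.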